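Which bonds have to be made and broken when the two molecules of `CC[N-:1]/[N+:5](C)=[N:6]/C.COC(=O)[CH:3]=[CH2:2]>>CC[N:1]1[N:5](C)[N:6](C)[CH2:2][C@@H:3]1C(=O)OC` combine? As drawn, from left to right, this step is a 1,3-dipolar cycloaddition of an azimine to an alkene. Two bonds form, N6-C2 and N1-C3, and no link between two atoms is cut. N6-N5 drops to a single bond, and C2-C3 drops to a single bond. The azimine is an open chain of three nitrogens, with N5 as its middle atom. N1 carries an ethyl group and the formal negative charge. N5 carries a methyl group and the formal positive charge. N6 carries a methyl group. In the alkene, C2 is an unsubstituted methylene end, and C3 carries one hydrogen and a methoxycarbonyl group. In the product, the chain N1, N5, N6 is closed through C2 and C3 into a ring, and neither formal charge remains. Each of the three nitrogens there has three single bonds. C3 is bonded to N1, C2, hydrogen and the ester carbon, and it is drawn as one stereocentre with a defined configuration. The zero of every barrier is the separated molecules; the structures are the gas-phase ones throughout, and a solvent model is laid on them in single-point calculations; one level serves throughout, B3LYP-D3(BJ)/def2-SVP, and the energies are electronic. The barrier of this step is 7.7 kcal/mol in a conductor-like polarizable continuum model of acetonitrile, 7.1 kcal/mol in the SMD (solvation model based on density) continuum model of acetonitrile: the change of model shifts the barrier by -0.6 kcal/mol. With 224 steps of this class counted, the shift of the barrier has -0.7 kcal/mol as its median and -1.2 kcal/mol to -0.3 kcal/mol as the span of eight in ten; this step belongs to those counted and lies within that span. As for a further step of this class, take 0.7 kcal/mol off its barrier in the conductor-like model of acetonitrile to estimate the one in the SMD model of acetonitrile, the margin being 0.5 kcal/mol (so far does the span reach from its median); the margin takes up the spread of the shift: how near a continuum model comes to a real solvent is another matter; more than half of the median shift is margin here (0.5 kcal/mol of 0.7 kcal/mol): the direction carries to a further step, the size much less so. Carried out on this step, the rule gives 7.7 kcal/mol less 0.7 kcal/mol, that is 7.0 kcal/mol, beside 7.1 kcal/mol computed in the SMD model of acetonitrile; the gap, 0.1 kcal/mol, lies inside the margin; the barrier in the conductor-like model of acetonitrile, left as it is, lies 0.6 kcal/mol from the value computed in the SMD model of acetonitrile.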